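`c1ccc(/[C:7]([CH3:1])=[CH:2]/[CH:8]=[O:5])nc1`

Take the bonds that have to be made and broken at H1, and read them off the reaction as drawn: `c1ccc(/[C:7]([CH3:1])=[CH:2]/[CH:8]=[O:5])nc1>>c1ccc([C:7](=[CH2:1])/[CH:2]=[CH:8]\[OH:5])nc1`. As drawn, from left to right, this step is a [1,5] sigmatropic shift of hydrogen from a methyl group, cis to the carbonyl group, to the oxygen of an enone or enal, giving a dienol. What is the reactant? It is an enal: C8 carries O5 in a carbonyl group and one hydrogen, C2 carries one hydrogen, and C7 carries the methyl carbon C1 and a pyridine ring, bound through the ring carbon next to the ring nitrogen. Which bond goes? H1-C1 breaks, H1 passes from C1 to O5, and H1-O5 forms. And the chain between those two atoms? C1-C7 rises to a double bond, C7-C2 drops to a single bond, C2-C8 rises to a double bond, and C8-O5 drops to a single bond. What do you find at the reacting ends? C1 carries three hydrogens in the reactant, H1 among them, and two in the product, where it is a methylene end on C7. O5 carries no hydrogen in the reactant and the former H1 in the product, where it is the oxygen of a hydroxyl group on C8. In the dienol as drawn, C7 and O5 stand cis across C2-C8. The zero of every barrier is the reactant at its lowest located minimum; no structure was relaxed in a solvent model: each such model acts on the gas-phase geometries as they are; all barriers rest on electronic energies from B3LYP-D3(BJ)/def2-SVP. This step's barrier is 28.7 kcal/mol in the gas phase and 29.1 kcal/mol in a conductor-like polarizable continuum model of acetonitrile: the change of medium shifts the barrier by +0.4 kcal/mol. Looking at all 169 counted steps of this class, the barrier shifts by a median of +1.1 kcal/mol, in eight of ten steps by +0.7 kcal/mol to +1.5 kcal/mol; this step, itself counted, lies below that span. For a further step that belongs to this class, the barrier in the conductor-like model of acetonitrile is estimated as the one in the gas phase plus 1.1 kcal/mol, plus or minus 0.4 kcal/mol, the span's greatest distance from the median; the margin speaks of the shift alone and leaves open whether the continuum model is right. On the present step 28.7 kcal/mol plus 1.1 kcal/mol comes out at 29.8 kcal/mol; the calculation in the conductor-like model of acetonitrile gives 29.1 kcal/mol; the two lie 0.7 kcal/mol apart, outside the margin; the barrier in the gas phase, left as it is, lies 0.4 kcal/mol from the value computed in the conductor-like model of acetonitrile: nearer than the rule's estimate.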